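In `CCC[C@@H:5]1[O:2][O:8][O:1][CH2:6]1>>[O+:1]([O-:8])=[CH2:6].CCC[CH:5]=[O:2]` nothing new has to be joined, and the bonds to break are C6-C5 and O8-O2.

The step drawn here, read from left to right, is a cycloreversion of a primary ozonide to a carbonyl oxide and a carbonyl compound.

The reactant is a five-membered ring with three oxygens in a row, O2, O8 and O1, closed by the two carbons C5 and C6. C5 is a stereocentre and carries a propyl chain and one hydrogen; C6 is a methylene carbon with two hydrogens. Breaking the two ring bonds gives two separate molecules. One product is the carbonyl oxide: C6-O1 rises to a double bond, O1 bears the formal positive charge and O8, now a terminal oxygen, the formal negative charge. The other product is the aldehyde butanal, where O2-C5 rises to a double bond and the propyl chain sits on the carbonyl carbon C5. The stereocentre at C5 is gone.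

Every structure stays as optimised in the gas phase; a solvent model changes the energy alone; every barrier here is an electronic energy at B3LYP-D3(BJ)/def2-SVP; every barrier is taken from the reactant at its lowest located minimum. This step's barrier stands at 19.0 kcal/mol in the gas phase and at 15.6 kcal/mol in a conductor-like polarizable continuum model of acetonitrile; that makes a shift of -3.4 kcal/mol. With 32 steps of this class counted, a median shift of -3.1 kcal/mol is found, and a span of -3.6 kcal/mol to -2.4 kcal/mol for eight of ten; this step belongs to those counted and lies within that span. Turning to a further step of this class, to get the barrier in the conductor-like model of acetonitrile, take 3.1 kcal/mol off the one in the gas phase; the margin that goes with the estimate is 0.7 kcal/mol, the farthest that the span runs from its median; such a margin leaves the continuum model's own error aside. On the present step 19.0 kcal/mol less 3.1 kcal/mol comes out at 15.9 kcal/mol; the calculation in the conductor-like model of acetonitrile gives 15.6 kcal/mol, so that 0.3 kcal/mol lies between the two, inside the margin; with nothing taken off the gap would be 3.4 kcal/mol.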